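`O=[C:3]1[CH:8]=[C:9](c2ccccc2)[C@H:7]1C1OCCO1>>O=[C:3]=[CH:8]/[C:9](c1ccccc1)=[CH:7]/C1OCCO1`

`CC(=O)O[C@@H:7]1[C:3](=O)[CH:8]=[C:9]1c1ccccc1>>CC(=O)O/[CH:7]=[C:9](\c1ccccc1)[CH:8]=[C:3]=O`

Each of the two reactions drawn here, read from left to right, is an electrocyclic ring opening of a cyclobutenone to a vinylketene.

In both reactions the same four-membered carbocycle opens. Each reactant is a cyclobutenone with a phenyl group on the ring. Around that ring, C3 is the carbonyl carbon, C8 bears one hydrogen and is double-bonded to C9, C9 carries the phenyl group, and C7 bears one hydrogen and joins the ring back to C3. The drawn bond that breaks is C3-C7. In the same step, C3-C8 rises to a double bond, C9-C7 rises to a double bond, and C8-C9 drops to a single bond. The one group that is changed sits on C7, an atom that loses a bond, and it stands next to C9, the atom with the phenyl group. In the 1,3-dioxolan-2-yl member, that group is a saturated five-membered ring with two oxygen atoms. This ring is bound to C7 through its carbon between the two oxygens. In the acetoxy member, the group is bound to C7 through an oxygen atom, which in turn carries an acetyl carbonyl. Each product is an open-chain vinylketene. C3 and C8 make up its ketene unit, with the oxygen still on C3, and C9-C7 is its vinyl double bond, with the phenyl group on C9 and the changed group on C7.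

The numbers compared are electronic energies in the gas phase; the two barriers have the same kind of zero: the reactant at its lowest located minimum; gaps of 1.0 kcal/mol or less are left uncalled; the geometries come from B3LYP-D3(BJ)/def2-SVP for both levels.

At B3LYP-D3(BJ)/def2-SVP one finds a barrier of 26.6 kcal/mol for the 1,3-dioxolan-2-yl member and of 23.6 kcal/mol for the acetoxy member: the two lie 3.0 kcal/mol apart, and the acetoxy member has the lower barrier.

The 1,3-dioxolan-2-yl member's barrier stands at 28.6 kcal/mol and the acetoxy member's at 26.9 kcal/mol at ωB97M-V/def2-TZVP: the acetoxy member has the lower barrier, by 1.7 kcal/mol.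

Going from B3LYP-D3(BJ)/def2-SVP to ωB97M-V/def2-TZVP, the barrier of the 1,3-dioxolan-2-yl member moves by +2.0 kcal/mol, that of the acetoxy member by +3.3 kcal/mol; taken as the acetoxy member's barrier less the 1,3-dioxolan-2-yl member's, the gap is -3.0 kcal/mol at B3LYP-D3(BJ)/def2-SVP and -1.7 kcal/mol at ωB97M-V/def2-TZVP, a move of 1.3 kcal/mol.

Across 350 counted pairs of 307 reactions in this class, the same change of level moves a barrier by 3.1 kcal/mol in the median and a pair's gap by 0.5 kcal/mol, sizes without sign; eight of ten gaps move by 0.9 kcal/mol or less; counted over the 237 pairs whose gap is called at B3LYP-D3(BJ)/def2-SVP: the same order at ωB97M-V/def2-TZVP in 192, the other order in none, too close to call in 45; this pair is among those counted.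

Turning to a further pair of the class, take the gap at B3LYP-D3(BJ)/def2-SVP as the estimate of the gap at ωB97M-V/def2-TZVP, usually to within 0.9 kcal/mol; a barrier by itself moves by 3.1 kcal/mol in the median, at least twice as far as a gap (0.5 kcal/mol); the 0.9 kcal/mol comes from the spread of the gaps' moves and says nothing of the error of either level.

The gap of this pair moves by 1.3 kcal/mol, which lies beyond the 0.9 kcal/mol that covers eight cases of ten; and the order stands: the lower barrier is the acetoxy member's at B3LYP-D3(BJ)/def2-SVP and at ωB97M-V/def2-TZVP.

How often such an estimate holds was counted on some computed cases of the class; for further cases it may hold less often.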